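What path does the step `CCC[C@:8]12C(C)=[CH:1][C@H:2]([N:4]=[N:7]1)[N:5]=[N:10]2>>CCC[c:8]1c(C)[cH:1][cH:2][n:4][n:7]1.[N:5]#[N:10]` take, and how high is its barrier? C8 carries the propyl group and is bonded to the alkene carbon that bears the methyl group. C2 carries one hydrogen and is bonded to C1, the other alkene carbon. A bridge of two nitrogens, N5 and N10, spans C2 and C8, and a second bridge, N4 and N7, spans the same two carbons. Two bonds break, C8-N10 and N5-C2. The pair N5 and N10 leaves as `N#N`, while N4 and N7 stay behind in `CCCc1nnccc1C`, which has one six-membered ring. As drawn, from left to right, this step is a retro-Diels-Alder loss of dinitrogen from the bicyclic adduct of an azine and an alkyne.

From these structures one would expect the bond at the substituted C8 to be the weaker of the two. The forecaster reasoned that the alkyl group at C8 would stabilise a developing electron deficiency or radical character there. The forecaster expected C8-N10 to lengthen ahead of N5-C2. The forecaster argued that the ring would reach its payoff only with both bonds gone, so it concluded that the path would run in one stage with no intermediate. The forecaster reasoned that the loss of a very stable diatomic would make the transition state early and close to the reactant. The forecaster guessed the barrier by analogy with nitrogen loss from adducts of this kind.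

The path can now be followed from its reactant end. Unless the sentence names something else, read every energy as electronic energy at B3LYP-D3(BJ)/def2-SVP in the gas phase and every barrier as measured from the minimum at the reactant end of the path. Throughout, the bond orders are of Wiberg's kind, in the IAO basis.

Where does the transition state lie? The transition state comes at 13% of the stretch of the path in which the bonds change. Attention goes to C8-N10 and N5-C2 at this point: once 13% of the stretch of the path in which the bonds change lies behind, the electronic energy at B3LYP-D3(BJ)/def2-SVP in the gas phase has come to 1.1 kcal/mol above the minimum at the reactant end of the path; C8-N10 measures 1.68 Å (bond order 0.70), N5-C2 measures 1.68 Å (0.72). At the transition state, C8-N10 and N5-C2 are about equally far along.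

Do C8-N10 and N5-C2 change one after the other? The blind forecast that C8-N10 would change before N5-C2 along the path does not hold: along the path N5-C2 and C8-N10 change together. On the place of the transition state, the blind forecast that the transition state would be early holds: at the transition state the two breaking bonds stand, on average, at 22% of their change in bond order; under 40% counts as early and over 60% as late, so it is early; the per cent of the stretch measures something else, the place on the way. For the profile as a whole, the blind forecast that the path would run in one stage holds: the path has a single stage.

How high is the barrier? The climb comes out as a barrier of 1.9 kcal/mol at ωB97M-V/def2-TZVP//B3LYP-D3(BJ)/def2-SVP in the gas phase, in electronic energy, above the minimum at the reactant end of the path. The path itself carries a barrier of 1.1 kcal/mol at B3LYP-D3(BJ)/def2-SVP in the gas phase, in electronic energy, above the minimum at the reactant end of the path. The blind forecast of 14.0 kcal/mol for the barrier in electronic energy above the minimum at the reactant end of the path at B3LYP-D3(BJ)/def2-SVP in the gas phase lies 12.9 kcal/mol over the calculated value.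

The same two bonds, C8-N10 and N5-C2, are the ones to look at once more: once 99% of the stretch of the path in which the bonds change lies behind, the electronic energy at B3LYP-D3(BJ)/def2-SVP in the gas phase has come to 44.8 kcal/mol below the minimum at the reactant end of the path; C8-N10 measures 2.42 Å (bond order 0.05), N5-C2 measures 2.47 Å (0.05). At 99% of that stretch the path is not yet at its end: the energy there lies 17.3 kcal/mol above the minimum at the product end of the path. The step has a reaction energy of -62.1 kcal/mol at B3LYP-D3(BJ)/def2-SVP in the gas phase, in electronic energy, between the minima at the two ends of the path.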